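What has to happen to the bonds in `C[B:2](C)[C@H:7]1[CH:4]=[CH:9][CH:5]=[C:6]1c1ccccc1F>>C[B:2](C)[C@@H:4]1[CH:7]=[C:6](c2ccccc2F)[CH:5]=[CH:9]1`, and how high is the barrier for it?

The new bond is B2-C4, and the bond that breaks is B2-C7. As drawn, from left to right, this step is a [1,5]-sigmatropic shift of a boryl group around a cyclopentadiene ring.

Let us walk around the reactant. Its five-membered carbon ring runs C7, C4, C9, C5, C6 and back to C7. C7 is the one saturated ring carbon, and it bears a hydrogen and the boron atom B2. Besides C7, B2 carries two methyl groups. The ring holds two double bonds, C4-C9 and C5-C6. C4, C9 and C5 each bear one hydrogen. C6 bears the aryl group, a phenyl ring with fluorine on the carbon next to the point of attachment. C7 has two ring neighbours: C6, with the aryl group, and C4, with its hydrogen. The boron goes to C4, the neighbour that bears a hydrogen.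

The double bonds of the ring change places as well. C7-C6 rises to a double bond, and C9-C5 rises to a double bond. C4-C9 drops to a single bond, and C5-C6 drops to a single bond. No bond of the ring skeleton breaks, and the methyl groups and the fluorophenyl ring take part in none of these changes.

The product has C4 as its saturated ring carbon, bearing a hydrogen and the dimethylboryl group, and a new diene made up of C7-C6 and C9-C5, with the aryl group still on C6.

The geometries come from B3LYP-D3(BJ)/def2-SVP; the barriers, electronic energies in the gas phase, count from the reactant at its lowest located minimum. At B3LYP-D3(BJ)/def2-SVP this step's barrier is 6.0 kcal/mol, at B3LYP-D3(BJ)/def2-TZVP 6.3 kcal/mol: a move by +0.3 kcal/mol. The class's own record, 44 steps computed alike: a median move of +0.7 kcal/mol, eight of ten from +0.3 kcal/mol to +0.8 kcal/mol: this step lies at the lower edge of that span. For a next step of this class computed alike: add the class's median to the barrier at B3LYP-D3(BJ)/def2-SVP and allow for 0.4 kcal/mol: in eight of ten or more of these steps the sum lay that near the barrier at B3LYP-D3(BJ)/def2-TZVP. This step's own sum, 6.7 kcal/mol, misses its barrier at B3LYP-D3(BJ)/def2-TZVP by 0.4 kcal/mol: within the allowance; without the median added the miss is 0.3 kcal/mol; this step is one of the 44 steps counted.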